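The question is how high the barrier of the step `[H]/[N:9]=[C:6](\C)C(=O)/[C:7](C)=[C:8](\C)N>>C[C:6]1=[NH+:9][C@:8](C)(N)[C:7](C)=C1[O-]` lies and where on the path its transition state stands.

A forecaster working blind could see these structures, the bonds in play, the level and the medium, and could see no number of the calculation. Read as drawn, the open chain starts at N9, an imine nitrogen bearing one hydrogen and double-bonded to C6. C6 carries a methyl group and is joined to a carbonyl carbon, which is joined to C7. C7 carries a methyl group and is double-bonded to C8, and C8 carries a methyl group and an amino group. The one new bond is C8-N9; C7-C8 and the carbonyl C=O drop to single bonds, and the bond from C7 to the carbonyl carbon becomes double. C6-N9 is drawn double on both sides. The drawn product holds a five-membered ring, with a positive charge on its nitrogen and a negative charge on the oxygen.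

The forecaster pictured N9 as the nucleophile and C8 as the carbon under attack. It reasoned that the amino and methyl groups on C8 would push electron density into the double bond and make C8 a poor electrophile. It argued that the amino group would resist addition through its conjugation with the carbonyl. The forecaster assumed that the lone pair of a neutral nitrogen would have to approach along an awkward trajectory, with the conjugated framework twisting out of planarity. It judged that the separated charges of the product would be poorly stabilised with no solvent around them, and that the step should be strongly uphill. From an uphill step the forecaster inferred that the transition state should resemble the product. It concluded that the barrier should be high, that the forming C8-N9 distance should be only modestly longer than a finished single bond, and that the transition state should be late.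

For the energies, barriers are counted from the minimum at the reactant end of the path; unless something else is named they are given in electronic energy, in the gas phase, at M06-2X/def2-TZVP//B3LYP-D3(BJ)/def2-SVP. The path runs in one stage. Across the step the calculation gives a reaction energy of 11.3 kcal/mol in electronic energy between the minima at the two ends of the path at M06-2X/def2-TZVP//B3LYP-D3(BJ)/def2-SVP in the gas phase. For the height of the climb, the answer is a barrier of 24.0 kcal/mol in electronic energy above the minimum at the reactant end of the path at M06-2X/def2-TZVP//B3LYP-D3(BJ)/def2-SVP in the gas phase. The blind forecast of 38.0 kcal/mol for the barrier in electronic energy above the minimum at the reactant end of the path at M06-2X/def2-TZVP//B3LYP-D3(BJ)/def2-SVP in the gas phase was 14.0 kcal/mol too high.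

For the ring bond, the optimised structures show C8-N9 measuring 1.51 Å at the product end of the path and C8-N9 measuring 1.97 Å at the transition state. The forecast of 1.95 Å for C8-N9 was 0.02 Å too short, which counts as a hit.

Turning to the electrons, the charges are IAO charges and the bond orders are of Wiberg's kind, in the IAO basis, at B3LYP-D3(BJ)/def2-SVP. N9 carries a charge of -0.43 e on N9 at the reactant end of the path and a charge of -0.35 e on N9 at the transition state. C8 carries a charge of 0.18 e on C8 at the reactant end of the path and a charge of 0.27 e on C8 at the transition state. The bonds themselves stand at a bond order of 0.41 for C8-N9, a bond order of 1.74 for C6-N9 and a bond order of 1.11 for C7-C8. C8-N9 has covered 48% of the way to its product bond order. The blind forecast that the transition state would be late does not hold: the saddle point is central.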